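As drawn, the case is `COC(=O)[C:2]#[N+:5][S-:8].CS(=O)(=O)/[N:9]=[CH:1]/C>>COC(=O)[C:2]1=[N:5][S:8][N:9](S(C)(=O)=O)[C@@H:1]1C`. C2 carries a methyl ester group and is joined by a triple bond to N5, which bears a formal positive charge; S8, with a formal negative charge, stands at the end of this chain of three atoms, bonded to N5 alone. On the other partner, N9 carries a methanesulfonyl group and is joined by a double bond to C1, and C1 bears a methyl group and one hydrogen. The ester group stands on one reacting carbon, the sulfonyl group on one reacting nitrogen, and the methyl group on the other reacting carbon.

The step drawn here, read from left to right, is a 1,3-dipolar cycloaddition of a nitrile sulfide to an imine. This way round is one of two ways in which these two partners could add; calculation alone does not settle which way such partners take in an experiment.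

In the drawing, two bonds form: C2-C1 joins the carbon with the ester group to the carbon with the methyl group, and S8-N9 joins the sulfur to the nitrogen with the sulfonyl group. C1-N9 drops to a single bond, and C2-N5, drawn triple on the left, is drawn double on the right. The formal charges on N5 and S8 are gone from the right-hand side. The product as drawn holds a five-membered ring. That ring runs from C2 through N5, S8, N9 and C1 back to C2. N9 keeps its sulfonyl group, C2 its ester group, and C1 its methyl group and its hydrogen.

The drawing gives no energies and no distances. Unless the sentence names something else, read every energy as electronic energy at B3LYP-D3(BJ)/def2-SVP in the gas phase and every barrier as measured from the complex of the two partners. The bond orders are of Wiberg's kind, in the IAO basis and the charges are IAO charges.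

Where does the transition state lie? The transition state is reached at 38% of the stretch of the path in which the bonds change. What do C2-C1 and S8-N9 look like at that place? The point at 38% of the stretch of the path in which the bonds change has an electronic energy at B3LYP-D3(BJ)/def2-SVP in the gas phase of 19.4 kcal/mol above the complex of the two partners, with 2.08 Å for C2-C1 (bond order 0.35), 2.69 Å for S8-N9 (0.22).

How high is the barrier? The calculation arrives at a barrier that comes to 19.4 kcal/mol above the complex of the two partners, in electronic energy at B3LYP-D3(BJ)/def2-SVP in the gas phase. Beside it stands a barrier that comes to 20.7 kcal/mol above the complex of the two partners, in electronic energy at ωB97M-V/def2-TZVP//B3LYP-D3(BJ)/def2-SVP in the gas phase.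

Is the transition state early or late? Early or late is judged here by the bond orders: on average the two forming bonds have come 30% of their way at the transition state (early under 40%, late over 60%), which makes it early; the place on the way, in per cent of the stretch, is a second measure. Along the path the bonds change in one stage.

What do the same two bonds, C2-C1 and S8-N9, look like on the far side of the saddle point? The point at 99% of the stretch of the path in which the bonds change has an electronic energy at B3LYP-D3(BJ)/def2-SVP in the gas phase of 11.8 kcal/mol below the complex of the two partners, with 1.53 Å for C2-C1 (bond order 0.96), 1.95 Å for S8-N9 (0.81). The path goes on beyond the point at 99% of that stretch: the energy there is still 6.3 kcal/mol above the minimum at the product end of the path. The whole step has a reaction energy that comes to -18.1 kcal/mol between the minima at the two ends of the path, in electronic energy at B3LYP-D3(BJ)/def2-SVP in the gas phase. On the same geometries the more reliable ωB97M-V/def2-TZVP gives this step a reaction energy of -30.2 kcal/mol.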